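The ring of atoms in which the bonds change can be read from the labels of the reaction as drawn: `CC(C)/[CH:4]=[S+:6]/[O-:2].C/[CH:9]=[CH:7]/C(F)(F)F>>CC(C)[C@@H:4]1[S:6][O:2][C@H:7](C(F)(F)F)[C@H:9]1C`. At the saddle point the reacting atoms C4, S6, O2, C7 and C9 form a ring of five atoms, and its shape is exo. Endo and exo go by the alkene's methyl group here, and not by its trifluoromethyl group. The step drawn here, read from left to right, is a 1,3-dipolar cycloaddition of a sulfine (a thiocarbonyl oxide) to an alkene.

The left partner is the sulfine `CC(C)/[CH:4]=[S+:6]/[O-:2]`. Its chain of three reacting atoms runs from C4 through S6 to O2. C4 is joined to S6 by a double bond, S6 carries a positive formal charge, and O2, bound to S6 by a single bond, carries a negative one. C4 bears one hydrogen and an isopropyl group, whose branching carbon stands directly next to C4. The right partner is the alkene `C/[CH:9]=[CH:7]/C(F)(F)F`. Its two reacting atoms are C9 and C7, joined by a double bond. C9 bears one hydrogen and a methyl group. C7 bears one hydrogen and a trifluoromethyl group, and three fluorine atoms stand on the carbon next to C7.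

The labels show which end meets which. C4 of the sulfine meets C9, the carbon with the methyl group, and C4-C9 is a new bond. O2 meets C7, the carbon with the trifluoromethyl group, and O2-C7 is a new bond. Two bonds form, and none breaks as drawn. In the same step C4-S6 drops to a single bond and C9-C7 drops to a single bond. S6-O2 is drawn as a single bond on both sides of the arrow, and the formal charges on S6 and O2 are gone in the product.

The product `CC(C)[C@@H:4]1[S:6][O:2][C@H:7](C(F)(F)F)[C@H:9]1C` is a saturated ring of five atoms, holding one sulfur, one oxygen and three carbons. Going round it from C4, one passes S6, O2, C7 and C9 and returns to C4. S6 is bound to C4 and O2, and O2 links S6 to C7. C4 keeps its hydrogen and isopropyl group, C9 its hydrogen and methyl group, and C7 its hydrogen and trifluoromethyl group. Each of C4, C7 and C9 is a stereocentre in the drawn product.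

How far a bond has come means the share that it has made of its change in Wiberg bond order between the path's two ends; energies are electronic, at B3LYP-D3(BJ)/def2-SVP, in the gas phase, counted from the complex of the two partners. 20.7 kcal/mol up to the saddle point, -32.5 kcal/mol from end to end of the path. The saddle point in numbers: C4-C9 2.21 Å (bond order 0.39) and O2-C7 2.13 Å (bond order 0.32). The 299 steps of its class, computed alike, have a median of 37% for how far the two forming bonds have come at the saddle point, and eight of ten lie between 33% and 39%; here it is 36% on the mean: this step lies inside that span. Of these steps the half with a reaction energy of -30.6 kcal/mol or under has its saddle points at a median of 36%, the other half at 38%: in this class the bonds have come less far at the saddle points of the more downhill steps; this step is of the more downhill half. Three classes computed alike, in the order of their median reaction energies, each with that median and with the median of how far the bonds have come at its saddle points: a diimide reduction of an alkyne, 67 steps: -89.5 kcal/mol, 15%; this step's class, 299 steps: -30.6 kcal/mol, 37%; a loss of carbon monoxide from a furan-2,3-dione to an alpha-oxoketene, 158 steps: +18.8 kcal/mol, 69%. Oxidised sulfur needs a larger basis than def2-SVP. With the geometries unchanged, a better level, ωB97M-V/def2-TZVP, gives this step a barrier of 28.4 kcal/mol and a reaction energy of -27.4 kcal/mol. At ωB97M-V/def2-TZVP the median reaction energy for this step's class would be about -27 kcal/mol in place of -30.6 kcal/mol.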